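`[CH3:3][OH:7].COC(=O)C[N:4]=[CH2:9]>>[CH2:3]=[O:7].COC(=O)C[NH:4][CH3:9]`

`[CH3:3][OH:7].Clc1ccc([N:4]=[CH2:9])cc1>>[CH2:3]=[O:7].Clc1ccc([NH:4][CH3:9])cc1`

Read from left to right, both reactions drawn here are of one class: each is an uncatalysed transfer of two hydrogens from an alcohol to an imine.

Both members start from the same alcohol, methanol, whose carbon C3 carries the hydrogen H3 and whose oxygen O7 carries the hydrogen H7. Both members also share the reacting unit of the imine partner: a methylene end, C9, double-bonded to the nitrogen N4. Two bonds form in each reaction: H3-C9 forms on the methylene end, and H7-N4 forms on the nitrogen. Two bonds break, both in the methanol: H3-C3 breaks, and O7-H7 breaks. C3-O7 rises to a double bond, and C9-N4 drops to a single bond. The one group that differs is the substituent on N4, and it sits directly on an atom that gains a bond. In the (methoxycarbonyl)methyl member, N4 carries a methylene carbon that bears a methyl ester group. In the 4-chlorophenyl member, N4 is attached directly to a benzene ring, with a chlorine at the ring position opposite N4. Methanol becomes formaldehyde in both members. The second product of each member is a secondary amine in which N4 holds the former H7, a methyl group built on C9, and the group that member carries.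

Which barrier is the lower is said only for gaps over 1.0 kcal/mol; the geometries come from B3LYP-D3(BJ)/def2-SVP for both kinds of energy, the harmonic frequencies from the same level; the level B3LYP-D3(BJ)/def2-SVP and the gas phase apply to every barrier here; a barrier means, for both members, the height above the separated molecules; the free energies are for 298.15 K, each molecule taken as an ideal gas at 1 atm; from two separated molecules a barrier in free energy also counts the free motion that is lost when the two move as one at the saddle point, which the electronic energy leaves out.

The (methoxycarbonyl)methyl member's barrier stands at 15.2 kcal/mol and the 4-chlorophenyl member's at 17.2 kcal/mol in electronic energy; the gap is 2.0 kcal/mol, and the lower barrier is the (methoxycarbonyl)methyl member's.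

In free energy the barrier is 27.1 kcal/mol for the (methoxycarbonyl)methyl member and 27.6 kcal/mol for the 4-chlorophenyl member; with 0.5 kcal/mol between the two, the barriers are too close to call.

The (methoxycarbonyl)methyl member's barrier moves by +11.9 kcal/mol from electronic energy to free energy, the 4-chlorophenyl member's by +10.4 kcal/mol; the 4-chlorophenyl member's barrier less the (methoxycarbonyl)methyl member's makes a gap of +2.0 kcal/mol before the change and of +0.5 kcal/mol after, a move of 1.5 kcal/mol.

Taking the counted pairs of the class together, 192 pairs of 189 reactions, a single barrier moves by a median of 10.4 kcal/mol, the gap of a pair by a median of 0.4 kcal/mol, signs left aside; eight of ten gaps stay within 1.0 kcal/mol; 103 of the pairs have a gap that is called in electronic energy: in free energy the order is kept in 88 of these, turned round in none and too close to call in 15; the class's count takes in this pair too.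

Turning to a further pair of the class, the gap in electronic energy carries over to free energy as it is, within 1.0 kcal/mol in eight cases of ten; against a gap's 0.4 kcal/mol, a barrier's own median move is 10.4 kcal/mol: twice as much or more; what is counted is what the change of the kind of energy does to a pair's gap, not the error of the harmonic treatment.

Worked on this pair: a move of 1.5 kcal/mol, beyond the allowance of 1.0 kcal/mol; the order of the two is called in electronic energy and too close to call in free energy.

How often such an estimate holds was counted on some computed cases of the class; for further cases it may hold less often.

B3LYP-D3(BJ)/def2-SVP puts the electronic barriers too low: on the same geometries ωB97M-V/def2-TZVP gives 27.5 kcal/mol for the (methoxycarbonyl)methyl member and 28.9 kcal/mol for the 4-chlorophenyl member.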